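`C[N:1]([C:5](c1ccc([N+](=O)[O-])cc1)=[O:6])[SiH:7](C)C>>C/[N:1]=[C:5](\c1ccc([N+](=O)[O-])cc1)[O:6][SiH:7](C)C`

`C[N:1]([CH:5]=[O:6])[SiH:7](C)C>>C/[N:1]=[CH:5]/[O:6][SiH:7](C)C`

One class holds both reactions shown: taken from left to right as drawn, either one is a 1,3-shift of a silyl group from nitrogen to oxygen.

Both reactions have the same four reacting atoms, N1, C5, O6 and Si7, and the same silyl group, in which silicon carries one hydrogen and two methyl groups. On the left-hand side of each reaction, Si7 is bonded to N1, which also carries a methyl group and is bonded to C5. C5 is the carbon of a carbonyl group, and O6 is its oxygen. The right-hand side has one bond that the left-hand side lacks: Si7-O6 forms. Si7-N1 breaks, and the silyl group is then bonded to oxygen alone among the reacting atoms. N1-C5 rises to a double bond, and C5-O6 drops to a single bond.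

One group is changed from one member to the other, and it is the group on C5. In the 4-nitrophenyl member, C5 carries a benzene ring on both sides of the reaction, bonded through one ring carbon. In the hydrogen member, a hydrogen atom stands in that place on both sides. C5 is one of the atoms whose bonds change, so the changed group stands directly on such an atom in each member. The nitro group of the 4-nitrophenyl member stands on the ring carbon opposite the one bonded to C5, away from the reacting atoms.

The level B3LYP-D3(BJ)/def2-SVP and electronic energy are common to the four reaction energies; both reaction energies are defined alike: the difference between the reactant and the product, each at its lowest located minimum, with the left-hand side subtracted; two reaction energies within 1.0 kcal/mol of each other are too close to call; otherwise the more negative one is named as the lower; in the solvent model no structure is relaxed again: reactants and products stand as optimised in the gas phase. The 4-nitrophenyl member has a reaction energy of 3.2 kcal/mol in the gas phase, the hydrogen member one of 4.7 kcal/mol: the 4-nitrophenyl member is lower in reaction energy by 1.5 kcal/mol. In a conductor-like polarizable continuum model of toluene the 4-nitrophenyl member shows a reaction energy of 4.6 kcal/mol, the hydrogen member one of 5.8 kcal/mol; the difference comes to 1.2 kcal/mol, and the lower value belongs to the 4-nitrophenyl member. Run the hydrogen member's reaction forwards and the 4-nitrophenyl member's backwards, on paper: the energy of that exchange is the hydrogen member's reaction energy less the 4-nitrophenyl member's. The 4-nitrophenyl member's reaction energy shifts by +1.4 kcal/mol between the gas phase and the conductor-like model of toluene; the hydrogen member's shifts by +1.1 kcal/mol; that takes the difference from +1.5 kcal/mol to +1.2 kcal/mol: a change of 0.3 kcal/mol. Within the class (216 counted pairs from 160 reactions), by size, reaction energies shift by 1.1 kcal/mol in the median and differences change by 0.2 kcal/mol; eight in ten differences change by no more than 0.3 kcal/mol; a lower member is named in the gas phase in 95 pairs; in the conductor-like model of toluene that member stays lower in 88, gives way in none, and the call is too close in 7; this pair is part of that count. Looking ahead to the next pair of this class, take the difference as it stands in the gas phase and use that value in the conductor-like model of toluene: eight pairs out of ten stay within 0.3 kcal/mol; in 88 of the 95 ranked pairs the lower member stays the same; single reaction energies are shifted at least twice as much, 1.1 kcal/mol against 0.2 kcal/mol in the median; whether the continuum model is right in itself, these counts do not say. Held against that rule, this pair's difference changes by 0.3 kcal/mol, within the rule's 0.3 kcal/mol; the 4-nitrophenyl member stays the lower member, in the gas phase and in the conductor-like model of toluene.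

How often such an estimate holds was counted on some computed cases of the class; for further cases it may hold less often.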